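`c1ccc([C:6]#[N+:3][N-:9][C:5](c2cccnc2)=[CH2:8])cc1>>c1ccc([C:6]2=[N:3][N:9]=[C:5](c3cccnc3)[CH2:8]2)cc1`

`CCC[C:5](=[CH2:8])[N-:9][N+:3]#[C:6]c1ccccc1>>CCC[C:5]1=[N:9][N:3]=[C:6](c2ccccc2)[CH2:8]1`

The pair shown is made of two reactions of a single class: each time, from left to right as drawn, a 1,5-electrocyclisation of an N-vinyl nitrile imine.

The one change between the two: a 3-pyridyl group on C5 in the 3-pyridyl member, a propyl group on C5 in the propyl member. The left-hand side of each is an open chain: a phenyl ring on C6, C6 triply bonded to N3, which bears a formal plus charge, N3 joined to N9, which bears a formal minus charge, N9 joined to C5, and C5 doubly bonded to the methylene end C8. The right-hand side of each is an uncharged five-membered ring of C6, N3, N9, C5 and C8. New on the right is C6-C8, the one bond that forms, and it closes the ring. N9-C5 rises to a double bond. Gone are the third bond of C6-N3, which is double on the right, and the second bond of C5-C8, which drops to a single bond. The formal charges on N3 and N9 are gone as well. The changed group stands on C5 on both sides, directly on an atom whose bonds change, and C5 is the neighbour of C8, one end of the new bond. In the 3-pyridyl group the ring nitrogen lies further off, with one ring carbon between it and the carbon attached to C5. The propyl group is an unbranched chain of three carbons, attached to C5 by its end carbon.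

Either member's reaction energy is a difference between the reactant and the product, each at its lowest located minimum: right-hand side less left-hand side; neither kind of energy has structures of its own: structures and harmonic frequencies are those of B3LYP-D3(BJ)/def2-SVP; the level B3LYP-D3(BJ)/def2-SVP and the gas phase are common to the four reaction energies; lower means more negative or less positive, and a lower member is named only where the two differ by more than 1.0 kcal/mol; each free energy is that of ideal gases at 1 atm and 298.15 K.

The reaction energies in electronic energy are -41.9 kcal/mol (the 3-pyridyl member) and -40.0 kcal/mol (the propyl member); the difference comes to 1.9 kcal/mol, and the lower value belongs to the 3-pyridyl member.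

Taken in free energy, the reaction energy is -38.0 kcal/mol in the 3-pyridyl member's case and -35.9 kcal/mol in the propyl member's; the difference comes to 2.1 kcal/mol, and the lower value belongs to the 3-pyridyl member.

The difference, the propyl member's reaction energy less the 3-pyridyl member's, is itself a reaction energy: that of a formal exchange, the propyl member's reaction run forwards and the 3-pyridyl member's run backwards.

Between electronic energy and free energy the shifts in reaction energy are +3.9 kcal/mol for the 3-pyridyl member, +4.1 kcal/mol for the propyl member; the difference reads +1.9 kcal/mol in electronic energy and +2.1 kcal/mol in free energy and so changes by 0.2 kcal/mol.

From 59 reactions of this class 86 pairs were formed and counted: a pair's difference changes by a median of 0.3 kcal/mol, against 3.6 kcal/mol for a reaction energy alone, both as sizes; in eight pairs out of ten the change is 0.7 kcal/mol or less; of 54 pairs with a lower member in electronic energy, that member is still the lower in free energy in 49, the other one in none, and the call is too close in 5; the pairs counted for the class include this pair.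

For a pair of the class that was not counted, the difference in free energy can be put equal to the one in electronic energy, a rule that is off by 0.7 kcal/mol or less eight times out of ten; in 49 of the 54 ranked pairs the lower member stays the same; one reaction energy alone shifts by 3.6 kcal/mol in the median, at least double the 0.3 kcal/mol of a difference; whether the harmonic treatment is right in itself, these counts do not say.

This pair: a change of 0.2 kcal/mol in the difference, within the 0.7 kcal/mol that covers eight pairs in ten; in electronic energy as in free energy, the lower reaction energy belongs to the 3-pyridyl member.

How often such an estimate holds was counted on some computed cases of the class; for further cases it may hold less often.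

On the same geometries the more reliable ωB97M-V/def2-TZVP gives electronic reaction energies of -52.4 kcal/mol for the 3-pyridyl member and -51.0 kcal/mol for the propyl member.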